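To the forecaster, the structures suggested a hydrogen that should migrate around a cyclopentadiene ring. The drawn reactant `Clc1cccc([C@H:4]2[CH:9]=[CH:8][CH:5]=[CH:1]2)c1` has a five-membered ring in which C4 is the only saturated carbon; it carries H4 and the chlorophenyl group, and its ring neighbours are C9 and C1. In the product `Clc1cccc([C:4]2=[CH:9][CH:8]=[CH:5][CH2:1]2)c1` the hydrogen sits on C1. The H4-C4 bond breaks and the H4-C1 bond forms. In the drawings C4-C9 and C8-C5 rise to double bonds, and C9-C8 and C5-C1 drop to single bonds.

The forecaster reasoned that the ring keeps the two carbons near each other, so that the hydrogen would have only a short way to travel. It reasoned that the aryl group should help somewhat, since the developing diene could conjugate with the arene on the way to the saddle point. The chlorine was thought to change this only slightly. The forecaster concluded that the barrier should lie somewhat below the one it associated with the unsubstituted parent ring. For the geometry, the forecaster pictured the hydrogen roughly midway between the two carbons. It expected both bonds to hydrogen to be stretched, and it expected the breaking bond to be a little shorter than the forming one. The position of the transition state along the path was expected to be central.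

The calculation can now be followed item by item, beginning with geometry. The starting point is H4-C4 at 1.11 Å at the reactant end of the path. The optimised saddle point has H4-C1 at 1.34 Å at the transition state, and for this distance the forecast of 1.43 Å for H4-C1 came out 0.09 Å too long, which counts as a hit. The other bond to hydrogen appears with H4-C4 at 1.29 Å. The forecast of 1.40 Å for H4-C4 came out 0.11 Å too long, which counts as a hit. The saddle point is characterised by a single imaginary frequency of 1177i cm-1; within that mode H4-C1 makes up 58% of the stretching of the two forming and breaking bonds in the imaginary mode, and H4-C4 makes up 42% of the stretching of the two forming and breaking bonds in the imaginary mode.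

Energies require a convention, stated once: unless something else is named, an energy here is a free energy (low modes after Grimme, 1 atm) at PBE0-D3(BJ)/def2-TZVP on geometries from B3LYP-D3(BJ)/def2-SVP in the gas phase, and a barrier is counted from the reactant at its lowest located minimum. The computed climb amounts to a 19.2 kcal/mol barrier in free energy (low modes after Grimme, 1 atm) above the reactant at its lowest located minimum at PBE0-D3(BJ)/def2-TZVP//B3LYP-D3(BJ)/def2-SVP in the gas phase. As to its height, the blind forecast of 25.0 kcal/mol for the barrier in free energy (low modes after Grimme, 1 atm) above the reactant at its lowest located minimum at PBE0-D3(BJ)/def2-TZVP//B3LYP-D3(BJ)/def2-SVP in the gas phase came out 5.8 kcal/mol too high. The step as a whole comes with a reaction energy of -7.0 kcal/mol in free energy (low modes after Grimme, 1 atm) between the separate, relaxed molecules of the two sides at PBE0-D3(BJ)/def2-TZVP//B3LYP-D3(BJ)/def2-SVP in the gas phase.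

What remains is the question of where on the path the saddle point lies, and this is addressed through bond orders. A definition is needed: by bond order is meant the Wiberg bond order in the IAO basis, by charge the IAO charge, at B3LYP-D3(BJ)/def2-SVP. The two bonds to hydrogen show an H4-C1 bond order of 0.40 at the transition state and an H4-C4 bond order of 0.46. Around the ring the carbon framework has a C4-C9 bond order of 1.29, a C9-C8 bond order of 1.50 and a C8-C5 bond order of 1.41, and the remaining changing bond has a C5-C1 bond order of 1.41. Expressed as progress, H4-C1 has covered 44% of the way to its product bond order, and H4-C4 has covered 49% of the way to its product bond order. Along the path the bonds change in one stage. The two forming and breaking bonds have made 47% of their change in bond order on average at the transition state. Regarding position, the blind forecast that the transition state would be central holds: the transition state is central.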